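`C[C:7](=O)[O:4]/[C:8](C)=[CH:2]\[C:1](c1ncco1)=[O:6]`

C7 is the carbon of an acetyl group: it carries a methyl group and a carbonyl oxygen, and it is bonded through O4 to C8. C8 carries a second methyl group and is double-bonded to C2, which has one hydrogen. C2 is joined to C1, a ketone carbon with O6 as its oxygen, and C1 also bears an oxazole ring, attached through the ring carbon between nitrogen and oxygen. The reaction as drawn: `C[C:7](=O)[O:4]/[C:8](C)=[CH:2]\[C:1](c1ncco1)=[O:6]>>C[C:7](=O)[O:6]/[C:1](c1ncco1)=[CH:2]\[C:8](C)=[O:4]`.

Read the chain from one end: O4, C8, C2, C1, O6, five atoms in a row, joined by a single bond, a double bond, a single bond and a double bond. The acetyl group sits on O4 at one end, and O6 at the other end carries nothing but its double bond to C1. As drawn, O4 and C1 stand on the same side of the C2-C8 double bond. What has to happen: O6-C7 forms and O4-C7 breaks, so the acetyl group ends up on O6. The four bonds of the chain change order as well: C1-C2 rises to a double bond, C8-O4 rises to a double bond, O6-C1 drops to a single bond and C2-C8 drops to a single bond. The product therefore has a ketone at C8, with O4 as its oxygen and a methyl group beside it, and an acetylated O6 on C1, which keeps the oxazole ring. O6 and C8 stand on the same side of the new C1-C2 double bond, the same arrangement as in the reactant. None of the bonds in the oxazole ring changes. The two ends of the chain differ, methyl on C8 and ring on C1, so reactant and product are different compounds, though each has one ketone and one acetylated oxygen. One saddle point links the two structures.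

No structure was relaxed in a solvent: each number there rests on single points at the gas-phase geometries and is set against the gas phase; energies are electronic, at B3LYP-D3(BJ)/def2-SVP, the barrier counted from the minimum at the reactant end of the path; 0.5 kcal/mol or less counts as about the same. The calculation finds a barrier of 13.5 kcal/mol in the gas phase for this transfer of the acetyl group. With the conductor-like model, acetonitrile raises the barrier by 0.4 kcal/mol; toluene raises it by 0.2 kcal/mol: both count as about the same as in the gas phase. With SMD, acetonitrile leaves the barrier unchanged to the tenth of a kcal/mol; toluene lowers it by 0.2 kcal/mol: both count as about the same as in the gas phase. The conductor-like model and SMD lie within 0.5 kcal/mol of each other in the barrier, for each solvent. The charges are IAO charges. The labelled atoms are the acetyl carbon C7, the two oxygens O4 and O6, and the carbons C1, C2 and C8 of the chain between those oxygens; at them O6-C7 forms, O4-C7 breaks, C1-C2 rises to a double bond, C8-O4 rises to a double bond, O6-C1 drops to a single bond and C2-C8 drops to a single bond. Signs aside, the labelled atoms bear 0.12 e more charge at the transition state than at the reactant end of the path. Take 100 steps computed alike whose labelled atoms bear over 0.10 e more charge, signs aside, at the transition state: acetonitrile in the conductor-like model lowers the barrier in 64 of them, leaves it about the same in 21 and raises it in 15; this step is among the 21 with about the same barrier; in SMD acetonitrile leaves this step's barrier about the same.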